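Notes on this one, beginning with what the forecaster had: the drawn structures, the list of bonds that change, the level, the medium and the question asked. It had no number from the calculation. The step as drawn is `C[C:2](N)(N)[CH:3]=[O:6]>>[O+:6]#[C-:3].C[CH:2](N)N`.

Read the left side slowly. C2 carries a methyl group, two amino groups and the formyl carbon C3. C3 carries H3 and is double-bonded to O6. On the right, C3 and O6 have left as carbon monoxide, drawn with a triple bond and a formal charge on each atom. The former H3 is now bonded to C2, which keeps its methyl group and both amino groups. So C2-C3 breaks, C3-H3 breaks and C2-H3 forms: two bonds break and one forms, in a single reaction step.

The forecaster pictured one concerted motion of H3 from C3 to C2 over the stretching C2-C3 bond. It reasoned that the hydrogen would have to cross a tight triangle at an intrinsic cost. The nitrogen lone pairs on C2 should donate into the electron-poor character developing there. The forecaster thought this help would lower the barrier against a plain aldehyde. The forecaster judged that the cost of the migration would still dominate.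

For the geometry at the top, C2-C3 would have to stretch substantially with H3 still partly bonded to C3. The new C2-H3 bond should be well on its way to a full bond there. The forecaster reasoned that breaking and forming should stand at matching stages. The forecaster concluded that the transition state would be central.

Now the calculation. Barriers are counted from the minimum at the reactant end of the path; unless something else is named they are given in electronic energy, in the gas phase, at ωB97M-V/def2-TZVP//B3LYP-D3(BJ)/def2-SVP. How high is this step, then? The calculation arrives at a barrier in electronic energy above the minimum at the reactant end of the path at ωB97M-V/def2-TZVP//B3LYP-D3(BJ)/def2-SVP in the gas phase that comes to 83.2 kcal/mol. The blind forecast of 73.0 kcal/mol for the barrier in electronic energy above the minimum at the reactant end of the path at ωB97M-V/def2-TZVP//B3LYP-D3(BJ)/def2-SVP in the gas phase came out 10.2 kcal/mol too low. Next comes a reaction energy in electronic energy between the minima at the two ends of the path at ωB97M-V/def2-TZVP//B3LYP-D3(BJ)/def2-SVP in the gas phase that comes to 1.7 kcal/mol.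

On to the geometry, one bond at a time, beginning with the carbon-carbon bond that has to go. Start with C2-C3 measuring 1.54 Å at the reactant end of the path and compare C2-C3 measuring 2.11 Å at the transition state. On that distance, the forecast of 2.05 Å for C2-C3 came out 0.06 Å too short, which counts as a hit.

What about the bond that H3 has to make? Set C2-H3 measuring 1.11 Å at the product end of the path beside C2-H3 measuring 1.72 Å at the transition state. The forecast of 1.35 Å for C2-H3 came out 0.37 Å too short.

That leaves the bond H3 starts from. Here the optimised structures have C3-H3 measuring 1.12 Å at the reactant end of the path and C3-H3 measuring 1.10 Å at the transition state. Placing the two hydrogen contacts side by side, C3-H3 at the transition state, 1.10 Å, is shorter than C2-H3, 1.72 Å.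

Lengths only go so far, and the next question is how much bonding each of these contacts still carries. Bond orders are Wiberg bond orders in the IAO basis and charges are IAO charges, at B3LYP-D3(BJ)/def2-SVP. For the three bonds on the list, the calculation has a C2-H3 bond order of 0.06 at the transition state, a C3-H3 bond order of 0.82 and a C2-C3 bond order of 0.58. Comparing the two bonds that break, the bond order of C3-H3 at the transition state, 0.82, is larger than that of C2-C3, 0.58. C3-O6 is drawn double on the left and triple on the right. Between those two drawings stands a C3-O6 bond order of 2.01 at the transition state.

Charges next, taken in pairs, one atom at a time. For the migrating hydrogen, compare H3 with a charge of 0.08 e at the reactant end of the path with H3 with a charge of 0.26 e at the transition state. Beside them go C3 with a charge of 0.23 e at the reactant end of the path and C3 with a charge of 0.06 e at the transition state.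

Now the bond orders again, this time as progress from one end of the path to the other. C2-H3 stands at 6% of its change in bond order, and C3-H3 stands at 8% of its change in bond order. C2-C3 stands at 37% of its change in bond order. Ranking these, C2-C3 is further along than C2-H3 at the transition state, and C3-H3 and C2-H3 are about equally far along at the transition state. The forecaster's guess of matching stages does not hold for C2-C3, whose breaking runs ahead of the forming of C2-H3. Over the whole path, along the path the bonds change in one stage. The three forming and breaking bonds have made 17% of their change in bond order on average at the transition state. On the look of the transition state, the blind forecast that the transition state would be central does not hold: this is an early transition state.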